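Student: How high is the barrier for this ring contraction, and how well can I place it from related reactions before anything is computed for it?

Tutor: Begin with the drawings. The reactant is `[H]/N=[C:6]1/C[C:2](N)=[N:4][O:5]1`. It is a five-membered ring in which O5 links C6 and N4, and a methylene carbon links C6 and C2. C6 carries an imine nitrogen outside the ring, and C2 carries an amino group and is drawn with a double bond to N4. The product is `[H]/N=[C:6]1/C[C:2]2(N)[N:4]1[O:5]2`. Here C2, N4 and O5 make a three-membered ring, and C6, the methylene carbon, C2 and N4 make a four-membered ring; the two are joined along C2-N4.

Now compare the two drawings bond by bond. C6-O5 breaks. C6-N4 forms, and C2-O5 forms. C2-N4 drops to a single bond. The reacting atoms C6, N4, C2 and O5 form a ring of four atoms at the transition state.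

How high is such a rearrangement? To say something without a calculation of the case itself, we look at reactions with the same bond changes.

The class is defined by the bonds that form, break and change their bond order (C6-N4 and C2-O5 form, C6-O5 breaks, and C2-N4 changes its bond order), by one reactant molecule and by the RGD1 data set, computed anew at B3LYP-D3(BJ)/def2-SVP; nothing else is shared by rule. The numbers of the class are counted over 47 of the reactions of this class from the RGD1 data set that we have computed anew, each with a path of our own that joins its two ends.

A word on conventions: unless something else is named, an energy here is an electronic energy at ωB97M-V/def2-TZVP on geometries from B3LYP-D3(BJ)/def2-SVP in the gas phase, and a barrier is counted from the minimum at the reactant end of the path. Over those reactions the count yields a median barrier of the class of 63.2 kcal/mol in electronic energy above the minimum at the reactant end of the path. That median is the anchor, and it is a number of the class, not of our molecule. The companion figure for the energy change is a median reaction energy of the class of 21.1 kcal/mol in electronic energy.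

What does the card say for our molecule? Here the class card's estimate of 62.8 kcal/mol for the barrier in electronic energy above the minimum at the reactant end of the path at ωB97M-V/def2-TZVP//B3LYP-D3(BJ)/def2-SVP in the gas phase, made without this reaction, came out 27.2 kcal/mol too low. How reliable is this way of estimating over the counted reactions? The test by leaving out yields a mean absolute error of 12.3 kcal/mol for the card's own estimate of the barrier in electronic energy (the median of the other members), each member left out in turn. Also, for 2% of the members the left-out estimate lies within two kcal/mol of the calculated barrier.

Now the case itself. For this reaction the calculation finds a 90.0 kcal/mol barrier in electronic energy above the minimum at the reactant end of the path at ωB97M-V/def2-TZVP//B3LYP-D3(BJ)/def2-SVP in the gas phase. The two ends of the path are separated by a reaction energy of 42.7 kcal/mol in electronic energy between the minima at the two ends of the path at ωB97M-V/def2-TZVP//B3LYP-D3(BJ)/def2-SVP in the gas phase. As for where the saddle point lies along the path, the transition state is central.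

The lengths remain. What distances do the three bonds take at the saddle points of the counted reactions? The spread includes a 90th-percentile C6-N4 length of 2.41 Å at the transition states of the class, a 10th-percentile C2-O5 length of 1.59 Å and a 10th-percentile C6-O5 length of 1.67 Å. The optimised saddle point of our reaction has lengths of 1.74 Å for C6-N4 and 1.77 Å for C2-O5 and 1.64 Å for C6-O5 at the transition state. How did the card do for the new bond to nitrogen? There the class card's estimate of 2.21 Å for C6-N4 at the transition state, made without this reaction, came out 0.47 Å too long. For the new bond to oxygen, the class card's estimate of 1.71 Å for C2-O5 at the transition state, made without this reaction, came out 0.06 Å too short. For the bond that opens, the class card's estimate of 2.18 Å for C6-O5 at the transition state, made without this reaction, came out 0.54 Å too long. Which of the two bonds to O5 is the shorter one at the saddle point? In the optimised structure C6-O5 at the transition state, 1.64 Å, is shorter than C2-O5, 1.77 Å.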